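Two four-membered rings are set side by side here, `O=[C:2]1[CH:7]=[C:3](C(F)(F)F)[C@@H:8]1C(F)F` and `O=[C:2]1[CH:7]=[C:3](C(F)(F)F)[C@H:8]1Oc1ccccc1`. Each ring is made of C2, C7, C3 and C8. C2 carries the carbonyl oxygen, C7 is joined to C3 by the ring double bond, and C3 bears a trifluoromethyl group. C8 is the saturated ring carbon, and it bears one hydrogen and the group that varies: difluoromethyl in one member, phenoxy in the other. The difluoromethyl member opens as `O=[C:2]1[CH:7]=[C:3](C(F)(F)F)[C@@H:8]1C(F)F>>O=[C:2]=[CH:7]/[C:3](C(F)(F)F)=[CH:8]\C(F)F`. The phenoxy member opens as `O=[C:2]1[CH:7]=[C:3](C(F)(F)F)[C@H:8]1Oc1ccccc1>>O=[C:2]=[CH:7]/[C:3](C(F)(F)F)=[CH:8]\Oc1ccccc1`. In both, C2-C8 breaks and the ring is lost. C2-C7 rises to a double bond, which gives the ketene unit. C3-C8 rises to a double bond, and C7-C3 drops to a single bond. The varied group therefore stands directly on an atom that loses a bond, and nothing else in the two structures differs.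

The forecaster reasoned that in both members the group on C8 would turn inward toward the ketene unit during ring opening. It reasoned that a phenoxy oxygen would resist that turn, with its filled orbital forced against the filled orbitals of the breaking bond. The forecaster thought the difluoromethyl group would act as a mild acceptor, with an empty orbital able to interact favourably with that bond. The forecaster concluded that the difluoromethyl member would have the lower barrier, and that the gap would be the one typical of turning a donor inward against turning an acceptor inward.

For the energies, the level is ωB97M-V/def2-TZVP//B3LYP-D3(BJ)/def2-SVP in the gas phase and the energies are given in electronic energy, unless something else is named; a barrier is counted from the minimum at the reactant end of the path. The blind forecast that the difluoromethyl member would have the lower barrier holds: the barrier in electronic energy above the minimum at the reactant end of the path at ωB97M-V/def2-TZVP//B3LYP-D3(BJ)/def2-SVP in the gas phase for the phenoxy member, 35.3 kcal/mol, is higher than that for the difluoromethyl member, 29.4 kcal/mol. As to the size of the gap, the blind forecast of 5.0 kcal/mol for the gap by which the difluoromethyl member would lie below the other, both barriers taken in electronic energy above the minimum at the reactant end of the path at ωB97M-V/def2-TZVP//B3LYP-D3(BJ)/def2-SVP in the gas phase, came out 0.9 kcal/mol too small, which counts as a hit. Going from the difluoromethyl member to the phenoxy member, the barrier in electronic energy above the minimum at the reactant end of the path at ωB97M-V/def2-TZVP//B3LYP-D3(BJ)/def2-SVP in the gas phase of the phenoxy member lies 5.9 kcal/mol above that of the difluoromethyl member. For comparison, the difluoromethyl member has a 26.8 kcal/mol barrier in electronic energy above the minimum at the reactant end of the path at B3LYP-D3(BJ)/def2-SVP in the gas phase for the difluoromethyl member. The phenoxy member shows a 32.0 kcal/mol barrier in electronic energy above the minimum at the reactant end of the path at B3LYP-D3(BJ)/def2-SVP in the gas phase for the phenoxy member.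

The two transition states come next, and for these, by bond order is meant the Wiberg bond order in the IAO basis, by charge the IAO charge, at B3LYP-D3(BJ)/def2-SVP. The bond to take up is C2-C8, the one broken at the atom that carries the varied group. In the optimised structures, C2-C8 at the transition state of the difluoromethyl member, 2.18 Å, is longer than that bond at the transition state of the phenoxy member, 2.09 Å. At the carbonyl carbon, the charge on C2 at the transition state of the difluoromethyl member, 0.43 e, and that at the transition state of the phenoxy member, 0.42 e, are about the same. At the other end of the breaking bond, the charge on C8 at the transition state of the difluoromethyl member, -0.28 e, is more negative than that at the transition state of the phenoxy member, -0.03 e. Along the two paths, the transition state of the difluoromethyl member is late, while the transition state of the phenoxy member is central. Where the step ends is a further point of contrast. The reaction energy in electronic energy between the minima at the two ends of the path at ωB97M-V/def2-TZVP//B3LYP-D3(BJ)/def2-SVP in the gas phase for the phenoxy member, -10.1 kcal/mol, is lower than that for the difluoromethyl member, -3.0 kcal/mol.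

Does the C2-C8 distance at the transition state go along with the barrier in this pair?

In this pair the lower barrier in electronic energy above the minimum at the reactant end of the path at ωB97M-V/def2-TZVP//B3LYP-D3(BJ)/def2-SVP in the gas phase goes with the longer C2-C8 distance at the transition state.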